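`CC(C)(C)[CH:7]=[N+:4]=[N-:3].CO[C:5]#[CH:8]>>CO[C:5]1=[CH:8][C@H:7](C(C)(C)C)[N:4]=[N:3]1`

`COC(=O)[CH:7]=[N+:4]=[N-:3].CO[C:5]#[CH:8]>>COC(=O)[C@H:7]1[N:4]=[N:3][C:5](OC)=[CH:8]1`

The two reactions shown share their class: either one, taken from left to right as drawn, is a 1,3-dipolar cycloaddition of a diazo compound to an alkyne.

In the tert-butyl member and the methoxycarbonyl member alike, the left-hand side holds the same alkyne, with a methoxy group on C5 and a hydrogen on C8, and a diazo compound whose chain runs C7, N4, N3. On that chain C7 carries one hydrogen, N4 a formal positive charge and N3 a formal negative charge. The right-hand side of each reaction is one uncharged molecule, a five-membered ring of C7, N4, N3, C5 and C8. Its new bonds are C7-C8 and N3-C5. Neither reaction breaks a bond outright: C7-N4 drops to a single bond, and C8-C5, a triple bond on the left-hand side, is a double bond on the right-hand side. The one group changed is the substituent on C7: a tert-butyl group in the tert-butyl member, and a methoxycarbonyl group, joined through its carbonyl carbon, in the methoxycarbonyl member. On the left-hand side it sits directly on C7, the diazo carbon, an atom whose bonds change. On the right-hand side it sits on that same atom, now the ring carbon between N4 and C8.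

For both members the reaction energy is taken between the separate, relaxed molecules of the two sides, right-hand side less left-hand side; lower means more negative or less positive, and a lower member is named only where the two differ by more than 1.0 kcal/mol; the reaction energies compared come from the single level B3LYP-D3(BJ)/def2-SVP, for the gas phase; the same structures, optimised at B3LYP-D3(BJ)/def2-SVP, are used for both kinds of energy, and the harmonic frequencies come from that level; free energy is meant at 298.15 K, with each molecule as an ideal gas at 1 atm; two molecules end as one in both reactions: translation and rotation are given up for vibration, a loss of entropy that the free energy counts and the electronic energy does not. In electronic energy the reaction energy of the tert-butyl member is -66.6 kcal/mol and that of the methoxycarbonyl member -55.1 kcal/mol: a difference of 11.5 kcal/mol, and the tert-butyl member lies lower. In free energy the tert-butyl member shows a reaction energy of -47.8 kcal/mol, the methoxycarbonyl member one of -37.4 kcal/mol, so that the tert-butyl member lies 10.4 kcal/mol lower. The difference, the methoxycarbonyl member's reaction energy less the tert-butyl member's, is itself a reaction energy: that of a formal exchange, the methoxycarbonyl member's reaction run forwards and the tert-butyl member's run backwards. The tert-butyl member's reaction energy shifts by +18.8 kcal/mol between electronic energy and free energy; the methoxycarbonyl member's shifts by +17.7 kcal/mol; that takes the difference from +11.5 kcal/mol to +10.4 kcal/mol: a change of 1.1 kcal/mol. In this class, where 329 pairs of 315 reactions are counted, 0.5 kcal/mol is the median size of a difference's change, 17.5 kcal/mol that of a reaction energy's shift; in eight pairs out of ten the change is 1.3 kcal/mol or less; ranking is possible in electronic energy for 261 pairs: in free energy the ranking comes out the same in 231, opposite in none, too close to call in 30; that count includes this pair. In the case of one more pair from this class, the difference in electronic energy serves as the estimate in free energy, to within 1.3 kcal/mol eight times out of ten; of the 261 ranked pairs the ranking survives in 231; one reaction energy alone shifts by 17.5 kcal/mol in the median, at least double the 0.5 kcal/mol of a difference; agreement between the two settings is counted; the accuracy of the harmonic treatment is a separate matter. Carried over unchanged, this pair's difference would be off by 1.1 kcal/mol, within the 1.3 kcal/mol allowed; the ranking is the same both times: the tert-butyl member lies lower in electronic energy and in free energy.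

How often such an estimate holds was counted on some computed cases of the class; for further cases it may hold less often.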